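When this ring opens, how far has the breaking carbon-oxygen bond come by the saddle point?

The step as drawn is `Fc1ccc([C@H:6]2[CH:9]=[CH:7][O:2]2)cc1>>Fc1ccc(/[CH:6]=[CH:9]/[CH:7]=[O:2])cc1`.

The step drawn here, read from left to right, is a four-electron ring opening of a 2H-oxete.

What do the two structures demand? The left-hand molecule holds a four-membered ring of one oxygen and three carbons. Around it, O2 is bonded to C6 and C7, and C7 is double-bonded to C9, which is bonded to C6. C6 is the ring's saturated carbon and bears one hydrogen and a phenyl ring with fluorine para to the point of attachment. C7 and C9 each bear one hydrogen. The right-hand molecule is an open chain that ends in an aldehyde, with the aryl group still on C6. One bond breaks, O2-C6, and no bond forms between atoms that were apart. O2-C7 rises to a double bond, C9-C6 rises to a double bond, and C7-C9 drops to a single bond.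

How much does the ring bond stretch on the way to the saddle point? The optimised structures have O2-C6 at 1.49 Å at the reactant end of the path and O2-C6 at 1.97 Å at the transition state.

Length is one measure of that bond, and bond order is another: by bond order is meant the Wiberg bond order in the IAO basis, by charge the IAO charge, at B3LYP-D3(BJ)/def2-SVP. O2-C6 has covered 48% of the way to its product bond order at the transition state, with an O2-C6 bond order of 0.50.

And the three bonds that only change their order? The saddle point carries an O2-C7 bond order of 1.35, a C9-C6 bond order of 1.17 and a C7-C9 bond order of 1.56.

Does charge gather on the two atoms that are parting? The calculation places -0.38 e on O2 at the reactant end of the path against -0.43 e on O2 at the transition state. Beside these stand 0.11 e on C6 at the reactant end of the path and 0.08 e on C6 at the transition state.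

Where does this point lie between the two structures, and is there any intermediate stage? This is a central transition state, and along the path the bonds change in one stage.

How high is the climb? Unless something else is named, an energy here is an electronic energy at ωB97M-V/def2-TZVP on geometries from B3LYP-D3(BJ)/def2-SVP in the gas phase, and a barrier is counted from the reactant at its lowest located minimum. Across five methods, the barrier in electronic energy above the reactant at its lowest located minimum in the gas phase, always with the saddle point and the minima on both sides as optimised at B3LYP-D3(BJ)/def2-SVP, comes to 15.9 kcal/mol at B3LYP-D3(BJ)/def2-SVP, 15.1 kcal/mol at B3LYP/6-31G(d), 15.0 kcal/mol at B3LYP-D3(BJ)/6-31G(d), 21.5 kcal/mol at ωB97X-D/def2-SVP and 20.2 kcal/mol at ωB97M-V/def2-TZVP.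

What does a continuum around the molecule do to that climb? Going from the gas phase to a conductor-like polarizable continuum model of acetonitrile at B3LYP-D3(BJ)/def2-SVP, in electronic energy, lowers the barrier, counted from the reactant at its lowest located minimum, by 1.6 kcal/mol. For the second medium, going from the gas phase to a conductor-like polarizable continuum model of toluene at B3LYP-D3(BJ)/def2-SVP, in electronic energy, moves the barrier, counted from the reactant at its lowest located minimum, by 0.8 kcal/mol, which counts as about the same.

Where does the step end? The open chain lies at a reaction energy of -28.4 kcal/mol in electronic energy between the separate, relaxed molecules of the two sides at ωB97M-V/def2-TZVP//B3LYP-D3(BJ)/def2-SVP in the gas phase.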